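In `O=[S@@:6]1[CH2:9][C:4](Oc2ccccc2)=[CH:7][CH2:1][O:3]1` a phenoxy group stands on C4, an alkene carbon of the six-membered ring. In `O=[S@@:6]1[CH2:9][CH:4]=[CH:7][CH2:1][O:3]1` a hydrogen stands on that same carbon. C4 is bonded to C7 and to C9, C9 carries S6, and C1 carries O3.

What must happen to this ring? The step is drawn as `O=[S@@:6]1[CH2:9][C:4](Oc2ccccc2)=[CH:7][CH2:1][O:3]1>>O=[S:6]=[O:3].c1ccc(O[C:4](=[CH2:9])[CH:7]=[CH2:1])cc1`. C9-S6 and C1-O3 break, sulfur dioxide leaves and a diene remains. C9-C4 rises to a double bond, and so does C7-C1. O3-S6 also rises to a double bond, while C4-C7 drops to a single bond. The varied group thus stands on an atom that keeps all its neighbours, right next to C9, one end of a breaking bond.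

What should the phenoxy group do to the barrier? The forecaster reasoned that the oxygen on C4 would feed electron density toward C9 as C9-S6 stretched. It expected the same oxygen to stabilise the emerging diene. The forecaster concluded that the phenoxy member would have the lower barrier, and it guessed a size for the gap.

The level is ωB97M-V/def2-TZVP//B3LYP-D3(BJ)/def2-SVP in the gas phase and the energies are given in electronic energy, unless something else is named; a barrier is counted from the reactant at its lowest located minimum. The members are compared by their exo transition states, and the endo ones are left out. On the direction, the blind forecast that the phenoxy member would have the lower barrier holds: the barrier in electronic energy above the reactant at its lowest located minimum at ωB97M-V/def2-TZVP//B3LYP-D3(BJ)/def2-SVP in the gas phase for the hydrogen member, 27.0 kcal/mol, is higher than that for the phenoxy member, 24.2 kcal/mol. The blind forecast of 2.0 kcal/mol for the gap by which the phenoxy member would lie below the other, both barriers taken in electronic energy above the reactant at its lowest located minimum at ωB97M-V/def2-TZVP//B3LYP-D3(BJ)/def2-SVP in the gas phase, came out 0.8 kcal/mol too small, which counts as a hit.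

How far does the one change move the barrier? The calculation finds that the barrier in electronic energy above the reactant at its lowest located minimum at ωB97M-V/def2-TZVP//B3LYP-D3(BJ)/def2-SVP in the gas phase of the phenoxy member lies 2.8 kcal/mol below that of the hydrogen member. The same two barriers can also be read at the level of the geometries. Here the computed values are a barrier for the phenoxy member of 20.2 kcal/mol in electronic energy above the reactant at its lowest located minimum at B3LYP-D3(BJ)/def2-SVP in the gas phase and a barrier for the hydrogen member of 21.2 kcal/mol in electronic energy above the reactant at its lowest located minimum at B3LYP-D3(BJ)/def2-SVP in the gas phase.

What do the two transition states look like at the carbon next to the group? The bond to ask about is C9-S6. Bond orders are Wiberg bond orders in the IAO basis, at B3LYP-D3(BJ)/def2-SVP. In the optimised structures, C9-S6 at the transition state of the phenoxy member, 2.22 Å, is shorter than that bond at the transition state of the hydrogen member, 2.35 Å. For the same bond, the share of its change in bond order that C9-S6 has made at the transition state of the phenoxy member, 47%, is smaller than that at the transition state of the hydrogen member, 57%.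

What of the carbon-oxygen bond at the other end of the ring? The calculation has C1-O3 at 1.98 Å at the transition state of the phenoxy member and C1-O3 at 1.95 Å at the transition state of the hydrogen member. On its progress, the share of its change in bond order that C1-O3 has made at the transition state of the hydrogen member, 57%, and that at the transition state of the phenoxy member, 57%, are about the same.

How evenly do the two breaking bonds change? C1-O3 and C9-S6 are about equally far along at the transition state of the hydrogen member. As for the position along the path, the transition state is central in both members.

Where does the step end? The reaction energy in electronic energy between the separate, relaxed molecules of the two sides at ωB97M-V/def2-TZVP//B3LYP-D3(BJ)/def2-SVP in the gas phase for the hydrogen member, 8.8 kcal/mol, and that for the phenoxy member, 9.4 kcal/mol, are about the same.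

Does the C9-S6 distance at the transition state go along with the barrier here?

In this pair the lower barrier in electronic energy above the reactant at its lowest located minimum at ωB97M-V/def2-TZVP//B3LYP-D3(BJ)/def2-SVP in the gas phase goes with the shorter C9-S6 distance at the transition state.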